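In `CC[N+:8](=[CH2:2])[O-:9].CO[CH:4]=[CH2:6]>>CC[N:8]1[CH2:2][CH2:6][C@H:4](OC)[O:9]1`, two new bonds have to be made, C2-C6 and O9-C4. The step drawn here, read from left to right, is a 1,3-dipolar cycloaddition of a nitrone to an alkene. On the left, N8 carries the ethyl group and a formal positive charge, O9 carries a formal negative charge, and C2 is a methylene end joined to N8 by a double bond. In the alkene, C4 carries the methoxy group and is joined by a double bond to C6, the other methylene end. C2-N8 drops to a single bond, and C6-C4 drops to a single bond. The drawn product has neither formal charge: N8, C2, C6, C4 and O9 stand in a five-membered ring, with the ethyl group on N8 and the methoxy group on C4.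

The saddle point between these structures is endo, with the reacting atoms in a ring of five atoms. It and the minima on both sides were optimised at B3LYP-D3(BJ)/def2-SVP, and every other level here is a single point on those geometries. How high does this saddle point stand above the separated molecules, how far does that number differ from one level to another, and what reaction energy goes with each level? The setting, unless another is named: electronic energy, B3LYP-D3(BJ)/def2-SVP, the gas phase, with a barrier measured from the separated molecules.

The shifts come one level at a time. In the calculation, with B3LYP-D3(BJ)/def2-SVP as the reference, B3LYP/def2-SVP//B3LYP-D3(BJ)/def2-SVP gives a barrier, counted from the separated molecules, that is 6.5 kcal/mol higher, in electronic energy in the gas phase. For the next single point, with B3LYP-D3(BJ)/def2-SVP as the reference, M06-2X/def2-TZVP//B3LYP-D3(BJ)/def2-SVP gives a barrier, counted from the separated molecules, that is 6.7 kcal/mol higher, in electronic energy in the gas phase. For the third single point, with B3LYP-D3(BJ)/def2-SVP as the reference, ωB97X-D/6-311+G(d,p)//B3LYP-D3(BJ)/def2-SVP gives a barrier, counted from the separated molecules, that is 5.5 kcal/mol higher, in electronic energy in the gas phase.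

The barriers themselves come in the same order. The saddle point carries a barrier of 7.3 kcal/mol in electronic energy above the separated molecules at B3LYP-D3(BJ)/def2-SVP in the gas phase. The first single point assigns it a barrier of 13.8 kcal/mol in electronic energy above the separated molecules at B3LYP/def2-SVP//B3LYP-D3(BJ)/def2-SVP in the gas phase. Next in the series stands a barrier of 14.0 kcal/mol in electronic energy above the separated molecules at M06-2X/def2-TZVP//B3LYP-D3(BJ)/def2-SVP in the gas phase. The series closes with a barrier of 12.8 kcal/mol in electronic energy above the separated molecules at ωB97X-D/6-311+G(d,p)//B3LYP-D3(BJ)/def2-SVP in the gas phase.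

Now the reaction energies, from the two reactants to the ring, again level by level. The optimisation level itself yields a reaction energy of -35.1 kcal/mol in electronic energy between the separate, relaxed molecules of the two sides at B3LYP-D3(BJ)/def2-SVP in the gas phase. The first single point has a reaction energy of -29.4 kcal/mol in electronic energy between the separate, relaxed molecules of the two sides at B3LYP/def2-SVP//B3LYP-D3(BJ)/def2-SVP in the gas phase. The second has a reaction energy of -37.3 kcal/mol in electronic energy between the separate, relaxed molecules of the two sides at M06-2X/def2-TZVP//B3LYP-D3(BJ)/def2-SVP in the gas phase. The third has a reaction energy of -36.7 kcal/mol in electronic energy between the separate, relaxed molecules of the two sides at ωB97X-D/6-311+G(d,p)//B3LYP-D3(BJ)/def2-SVP in the gas phase.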